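Look at the reactant as drawn, `COC(=O)[C:1](=[CH2:2])/[CH:8]=[CH:4]/COC/[CH:7]=[CH:9]/C`: an ester group sits on C1, a methyl group sits on C9, and a three-atom chain holding an ether oxygen links C4 to C7. Drawn in full, the step is `COC(=O)[C:1](=[CH2:2])/[CH:8]=[CH:4]/COC/[CH:7]=[CH:9]/C>>COC(=O)[C:1]1=[CH:8][C@@H:4]2COC[C@H:7]2[C@H:9](C)[CH2:2]1`.

The step drawn here, read from left to right, is an intramolecular Diels-Alder reaction.

What has to change? Two bonds form, C2-C9 and C4-C7. C1-C8 rises to a double bond, while C2-C1, C8-C4 and C9-C7 each drop to a single bond. The product carries a six-membered carbon ring fused to a five-membered ring holding the ether oxygen, and the ester group stays on the remaining double bond. At the saddle point, the ring fusion is trans.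

What would you expect from these structures? The forecaster reasoned that a plain alkene lacking an electron-withdrawing group would pair weakly with the diene carrying the ester. It argued that the short tether would force the partners into an awkward geometry. It reasoned that a three-atom tether would have trouble spanning a trans ring fusion. It expected the methyl group on C9 to hinder the closing of C2-C9. The forecaster concluded that these features would push the barrier up. On the energy of the whole step, the forecaster reasoned that trading two pi bonds for two sigma bonds would be strongly downhill. It expected part of that gain to be paid back by the trans-fused rings and by what it mistook for lost conjugation between diene and ester; in fact the ester stays conjugated with the remaining double bond, and only the diene's own conjugation is lost.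

So how high is the climb? What follows is electronic energy at ωB97M-V/def2-TZVP on geometries from B3LYP-D3(BJ)/def2-SVP in the gas phase wherever nothing else is named, with each barrier counted from the reactant at its lowest located minimum. The calculation arrives at a barrier in electronic energy above the reactant at its lowest located minimum at ωB97M-V/def2-TZVP//B3LYP-D3(BJ)/def2-SVP in the gas phase that comes to 25.0 kcal/mol. The blind forecast of 30.0 kcal/mol for the barrier in electronic energy above the reactant at its lowest located minimum at ωB97M-V/def2-TZVP//B3LYP-D3(BJ)/def2-SVP in the gas phase lies 5.0 kcal/mol over the calculated value.

That is the bare electronic number, so now go through the other kinds of energy. Zero-point energy is the vibrational energy that a molecule retains even at absolute zero. With that term included, you have a barrier in electronic energy with zero-point energy above the reactant at its lowest located minimum at ωB97M-V/def2-TZVP//B3LYP-D3(BJ)/def2-SVP in the gas phase that comes to 25.8 kcal/mol. Enthalpy brings you to a barrier in enthalpy above the reactant at its lowest located minimum at ωB97M-V/def2-TZVP//B3LYP-D3(BJ)/def2-SVP in the gas phase that comes to 24.5 kcal/mol. What about free energy? Here you find a barrier in free energy (harmonic, 1 atm) above the reactant at its lowest located minimum at ωB97M-V/def2-TZVP//B3LYP-D3(BJ)/def2-SVP in the gas phase that comes to 29.1 kcal/mol. Switch the standard state and you read a barrier in free energy (harmonic, 1 M) above the reactant at its lowest located minimum at ωB97M-V/def2-TZVP//B3LYP-D3(BJ)/def2-SVP in the gas phase that comes to 29.1 kcal/mol. Treating the low modes differently gives you a barrier in free energy (low modes after Grimme, 1 atm) above the reactant at its lowest located minimum at ωB97M-V/def2-TZVP//B3LYP-D3(BJ)/def2-SVP in the gas phase that comes to 27.9 kcal/mol. With the other standard state, that treatment yields a barrier in free energy (low modes after Grimme, 1 M) above the reactant at its lowest located minimum at ωB97M-V/def2-TZVP//B3LYP-D3(BJ)/def2-SVP in the gas phase that comes to 27.9 kcal/mol.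

From where do you count? The minimum at the reactant end of the path is a starting point of its own, and from it you reach a barrier in electronic energy above the minimum at the reactant end of the path at ωB97M-V/def2-TZVP//B3LYP-D3(BJ)/def2-SVP in the gas phase that comes to 22.8 kcal/mol.

Where does the step lead? The path ends at a reaction energy in electronic energy between the minima at the two ends of the path at ωB97M-V/def2-TZVP//B3LYP-D3(BJ)/def2-SVP in the gas phase that comes to -41.4 kcal/mol. The geometry method has a reaction energy in electronic energy between the minima at the two ends of the path at B3LYP-D3(BJ)/def2-SVP in the gas phase that comes to -38.1 kcal/mol. The relaxed molecules show a reaction energy in electronic energy between the separate, relaxed molecules of the two sides at ωB97M-V/def2-TZVP//B3LYP-D3(BJ)/def2-SVP in the gas phase that comes to -39.3 kcal/mol. The blind forecast of -34.0 kcal/mol for the reaction energy in electronic energy between the separate, relaxed molecules of the two sides at ωB97M-V/def2-TZVP//B3LYP-D3(BJ)/def2-SVP in the gas phase lies 5.3 kcal/mol over the calculated value.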